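The dimethylcarbamoyl member starts from `CN(C)C(=O)[C@H:5]1[CH2:1][C@@H:4]2[CH:11]=[CH:3][C@H:9]1[CH:7]=[CH:10]2`, the trifluoroacetyl member from `O=C(C(F)(F)F)[C@@H:5]1[CH2:1][C@@H:4]2[CH:11]=[CH:3][C@H:9]1[CH:7]=[CH:10]2`. Both are bicyclic: a six-membered ring of C3, C4, C7, C9, C10 and C11 is spanned by a two-carbon bridge. C1 is a methylene carbon bonded to C4, and C5 is bonded to C9 and carries the acyl group. The reaction of the first member is drawn as `CN(C)C(=O)[C@H:5]1[CH2:1][C@@H:4]2[CH:11]=[CH:3][C@H:9]1[CH:7]=[CH:10]2>>CN(C)C(=O)[CH:5]=[CH2:1].[cH:4]1[cH:11][cH:3][cH:9][cH:7][cH:10]1`, and the second is drawn in the same way. C4-C1 and C9-C5 break, C5-C1 rises to a double bond, and the six-membered ring becomes benzene. The one change is the group on C5: dimethylcarbamoyl in one member, trifluoroacetyl in the other. C5 is itself a reacting atom, with C9-C5 among the bonds that break.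

The forecaster pictured the acyl carbonyl conjugating with the forming C5-C1 double bond. The forecaster reasoned that the trifluoromethyl group would leave the carbonyl carbon strongly electron-poor and that this carbonyl would mix well with the growing pi bond. The forecaster thought the nitrogen lone pair would blunt the electron demand of the amide carbonyl. Formation of the benzene ring was expected to drive both reactions alike. The forecaster expected the trifluoroacetyl member to have the lower barrier by a limited gap, because the group would stand on a reacting atom while the ring would still drive the reaction.

Barriers are counted from the reactant at its lowest located minimum; unless something else is named they are given in electronic energy, in the gas phase, at ωB97M-V/def2-TZVP//B3LYP-D3(BJ)/def2-SVP. On the direction of the effect, the blind forecast that the trifluoroacetyl member would have the lower barrier holds: the barrier in electronic energy above the reactant at its lowest located minimum at ωB97M-V/def2-TZVP//B3LYP-D3(BJ)/def2-SVP in the gas phase for the dimethylcarbamoyl member, 30.7 kcal/mol, is higher than that for the trifluoroacetyl member, 26.8 kcal/mol. The blind forecast of 2.5 kcal/mol for the gap by which the trifluoroacetyl member would lie below the other, both barriers taken in electronic energy above the reactant at its lowest located minimum at ωB97M-V/def2-TZVP//B3LYP-D3(BJ)/def2-SVP in the gas phase, came out 1.4 kcal/mol too small, which counts as a hit. Across the pair, the barrier in electronic energy above the reactant at its lowest located minimum at ωB97M-V/def2-TZVP//B3LYP-D3(BJ)/def2-SVP in the gas phase of the dimethylcarbamoyl member lies 3.9 kcal/mol above that of the trifluoroacetyl member.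

The transition states come next. By bond order is meant the Wiberg bond order in the IAO basis, by charge the IAO charge, at B3LYP-D3(BJ)/def2-SVP. The group stands on C5. The bond to ask about next is the breaking bond at that carbon. C9-C5 at the transition state of the dimethylcarbamoyl member, 2.25 Å, is shorter than that bond at the transition state of the trifluoroacetyl member, 2.38 Å. The other breaking bond stands at the methylene end. C4-C1 at the transition state of the dimethylcarbamoyl member, 1.93 Å, is longer than that bond at the transition state of the trifluoroacetyl member, 1.81 Å. Each member has its own balance between these two bonds: at the transition state of the dimethylcarbamoyl member, C9-C5 is further along than C4-C1, and at the transition state of the trifluoroacetyl member, C4-C1 is less advanced than C9-C5. As for the position along the path, the transition state is central in both members. At the four carbons that lose a bond, the two members are about the same in the charge on C4, the charge on C9, the charge on C5 and the charge on C1, all at the transition state. Where the step ends, the reaction energy in electronic energy between the separate, relaxed molecules of the two sides at ωB97M-V/def2-TZVP//B3LYP-D3(BJ)/def2-SVP in the gas phase for the trifluoroacetyl member, -0.7 kcal/mol, and that for the dimethylcarbamoyl member, -0.3 kcal/mol, are about the same.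

And the C9-C5 distance at the transition state, does it go along with the barrier here?

In this pair the lower barrier in electronic energy above the reactant at its lowest located minimum at ωB97M-V/def2-TZVP//B3LYP-D3(BJ)/def2-SVP in the gas phase goes with the longer C9-C5 distance at the transition state.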